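Methyl and amino groups sit on the reacting atoms of both molecules in the reaction as drawn, `C[C:3](N)=[CH2:5].C/[N:2]=[CH:8]/N>>C[N:2]1[C:3](C)(N)[CH2:5][CH:8]1N`. In this step a carbon-carbon bond forms, a carbon-nitrogen bond forms, a carbon-carbon double bond becomes a single bond and a carbon-nitrogen double bond becomes a single bond; the steps of its class, steps that start from two molecules, taken from a public data set and computed anew, all share this pattern of bonds between the same elements. The class takes in which changing bonds share an atom and leaves out all else in a structure; in size the members go up to 10 non-hydrogen atoms. The molecule `[CH2:5]=[C:3](C)N` is an enamine: its carbon-carbon double bond joins C3, which bears a methyl group and an amino group, to C5, a methylene end that carries two hydrogens and no other group. The molecule `C/[N:2]=[CH:8]/N` is a formamidine: its carbon-nitrogen double bond joins N2, which bears a methyl group, to C8, which bears one hydrogen and an amino group. Two bonds form between the molecules, and each joins an atom of one double bond to an atom of the other: C8-C5 forms, and N2-C3 forms. C3-C5 drops to a single bond, and C8-N2 drops to a single bond. At the saddle point, C3, C5, C8 and N2 form a ring of four atoms. New in the product `C[N:2]1[CH:8](N)[CH2:5][C:3]1(C)N` is a saturated four-membered ring with one nitrogen in it. N2 now has three carbon neighbours, and C3 and C8 each now bear two nitrogens, the ring nitrogen and an amino group. Geometries from B3LYP-D3(BJ)/def2-SVP; on them electronic energies in the gas phase, barriers from the separated molecules. This step's barrier is 54.3 kcal/mol at M06-2X/def2-TZVP and 53.0 kcal/mol at ωB97M-V/def2-TZVP: it moves by -1.3 kcal/mol. Its class, 85 steps computed alike, has a median of -1.0 kcal/mol for that change, with eight of ten from -2.0 kcal/mol to -0.4 kcal/mol: this step lies inside that span. For a next step computed alike expect the barrier at ωB97M-V/def2-TZVP within 1.0 kcal/mol of its barrier at M06-2X/def2-TZVP plus the class's median: it held in eight of ten or more of these steps. This step's own barriers, 54.3 kcal/mol at M06-2X/def2-TZVP and 53.0 kcal/mol at ωB97M-V/def2-TZVP, differ by 1.3 kcal/mol; with the median added the sum reads 53.3 kcal/mol and misses by 0.3 kcal/mol: within the allowance. This step is one of the 85 steps counted.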